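`CC(=O)/[CH:4]=[N+:9](\C)[CH2-:2].CN(C)[CH:8]=[CH2:3]`

An acetyl group sits on C4 and a methyl group on N9. C2 is a methylene end with the formal negative charge, bonded to N9, which has the formal positive charge. On the other partner a dimethylamino group sits on C8, and C3 is a methylene end. Written out, the step is `CC(=O)/[CH:4]=[N+:9](\C)[CH2-:2].CN(C)[CH:8]=[CH2:3]>>CC(=O)[C@@H:4]1[N:9](C)[CH2:2][CH2:3][C@H:8]1N(C)C`. As drawn, from left to right, this step is a 1,3-dipolar cycloaddition of an azomethine ylide to an alkene.

Two bonds form, C4-C8 and C2-C3, and C8-C3 and C4-N9 each drop to a single bond. The product has a five-membered ring of C4, N9, C2, C3 and C8, with the acetyl group and the dimethylamino group on neighbouring ring carbons.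

The saddle point of this step, exo in shape with the acetyl carbonyl s-cis to the C4-N9 bond, and the minima on both sides were optimised at B3LYP-D3(BJ)/def2-SVP. Every other level here is a single point on those geometries. Two questions are open: how high is the saddle point, and how far does that number differ from level to level?

Start with the level of the geometry. Unless something else is named, an energy here is an electronic energy at B3LYP-D3(BJ)/def2-SVP in the gas phase and a barrier is counted from the separated molecules. The saddle point has a barrier that comes to 1.1 kcal/mol in electronic energy above the separated molecules at B3LYP-D3(BJ)/def2-SVP in the gas phase. For the two sides of the step, the calculation has a reaction energy that comes to -46.0 kcal/mol in electronic energy between the separate, relaxed molecules of the two sides at B3LYP-D3(BJ)/def2-SVP in the gas phase.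

The next level differs in its basis set. What barrier comes out there? On those geometries the result is a barrier that comes to 0.3 kcal/mol in electronic energy above the separated molecules at B3LYP-D3(BJ)/6-31G(d)//B3LYP-D3(BJ)/def2-SVP in the gas phase. And how far is that from the first number? With B3LYP-D3(BJ)/def2-SVP as the reference, B3LYP-D3(BJ)/6-31G(d)//B3LYP-D3(BJ)/def2-SVP moves the barrier, counted from the separated molecules, by no more than 0.8 kcal/mol, in electronic energy in the gas phase: the two values count as about the same. Between the two sides of the step stands a reaction energy that comes to -49.1 kcal/mol in electronic energy between the separate, relaxed molecules of the two sides at B3LYP-D3(BJ)/6-31G(d)//B3LYP-D3(BJ)/def2-SVP in the gas phase.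

What of a level that differs in both functional and basis set? On the same geometries the result is a barrier that comes to 6.8 kcal/mol in electronic energy above the separated molecules at M06-2X/def2-TZVP//B3LYP-D3(BJ)/def2-SVP in the gas phase. How far is this from the first number? With B3LYP-D3(BJ)/def2-SVP as the reference, M06-2X/def2-TZVP//B3LYP-D3(BJ)/def2-SVP gives a barrier, counted from the separated molecules, that is 5.7 kcal/mol higher, in electronic energy in the gas phase. Between the two sides of the step, on the same geometries, stands a reaction energy that comes to -48.3 kcal/mol in electronic energy between the separate, relaxed molecules of the two sides at M06-2X/def2-TZVP//B3LYP-D3(BJ)/def2-SVP in the gas phase.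

A further question concerns the starting point. How high is the saddle point when the two partners are counted as already close? On those geometries one finds a barrier that comes to 6.7 kcal/mol in electronic energy above the complex of the two partners at B3LYP-D3(BJ)/6-31G(d)//B3LYP-D3(BJ)/def2-SVP in the gas phase. At the level of the geometry itself stands a barrier that comes to 7.4 kcal/mol in electronic energy above the complex of the two partners at B3LYP-D3(BJ)/def2-SVP in the gas phase. Counted from the complex of the two partners the barrier in electronic energy at B3LYP-D3(BJ)/def2-SVP in the gas phase is 6.3 kcal/mol higher than counted from the separated molecules. Keep basis-set superposition in mind: with a double-zeta basis, partners that sit close use each other's basis functions, so the complex and the saddle point both come out a few kcal/mol too low relative to the separated molecules.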